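Read off the drawn reactant `C[C:1](N/[C:4](N)=[CH:6]/O)=[O:8]`, the reacting atoms carry the following groups. C1 is a carbonyl carbon that bears a methyl group, the doubly bonded oxygen O8 and an amide nitrogen. That same nitrogen is bonded to C4, which also carries an amino group and is doubly bonded to C6. C6 holds a hydrogen and a hydroxyl group. In the product `C[C@@:1]12N[C@:4]1(N)[C@@H:6](O)[O:8]2` two new bonds appear: C1-C4 forms and C6-O8 forms. The double bond C4-C6 drops to a single bond, and C1-O8 drops to a single bond. The nitrogen already links C1 and C4, so the product as drawn contains a three-membered ring fused to a four-membered one.

From the structures alone, a forecaster expected a costly closure. The forecaster reasoned that two small rings would be made in a single event. It reasoned that the polarity of the two partners would be mismatched, since each end of the alkene would have to bond to the unsuited end of the carbonyl group. The forecaster argued that both double bonds would have to be given up before the new single bonds could pay anything back. A barrier beyond ordinary pericyclic values was therefore expected, with a late transition state that should look like the product. On the sequence, the forecaster thought that C1 and C4 would need only a short motion across the shared nitrogen, whereas it thought that C6 and O8 would have to swing toward each other. It therefore expected C1-C4 to change before C6-O8, along a path that would pass one transition state but would run in two stages.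

Two conventions are needed for what follows. For the energies, the level is B3LYP-D3(BJ)/def2-SVP in the gas phase and the energies are given in electronic energy, unless something else is named; a barrier is counted from the minimum at the reactant end of the path. For the bonds, bond orders are Wiberg bond orders in the IAO basis.

The path can now be entered at its reactant end, where the quantities to inspect are the two distances across the ring of four reacting atoms. In the calculation, 6% into the stretch of the path in which the bonds change, the electronic energy at B3LYP-D3(BJ)/def2-SVP in the gas phase stands at 53.5 kcal/mol above the minimum at the reactant end of the path; C1-C4 is 1.94 Å long (bond order 0.14), C6-O8 is 2.38 Å long (0.04).

What is the height of the summit beyond this point? The path's own level yields a barrier in electronic energy above the minimum at the reactant end of the path at B3LYP-D3(BJ)/def2-SVP in the gas phase that comes to 80.3 kcal/mol. A single-point refinement on the same geometry returns a barrier in electronic energy above the minimum at the reactant end of the path at ωB97M-V/def2-TZVP//B3LYP-D3(BJ)/def2-SVP in the gas phase that comes to 76.0 kcal/mol. Regarding this height, the blind forecast of 65.0 kcal/mol for the barrier in electronic energy above the minimum at the reactant end of the path at B3LYP-D3(BJ)/def2-SVP in the gas phase lies 15.3 kcal/mol under the calculated value.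

Where on the path does the summit stand? According to the computed profile, the transition state lies at 44% of the stretch of the path in which the bonds change. The blind forecast that the transition state would be late does not hold: judged by how far the bond changes have come, the transition state is central.

At the saddle point the two new bonds can be compared directly: at the transition state, C6-O8 is less advanced than C1-C4. Turning to the sequence along the whole path: the blind forecast that C1-C4 would change before C6-O8 along the path has the numbers leaning in its favour: they put C1-C4 ahead, though not by enough on every measure for a firm call.

The product end remains, and there the same two contacts are the ones to examine, along with the energy that the bicyclic skeleton retains. At that end, 99% into the stretch of the path in which the bonds change, the electronic energy at B3LYP-D3(BJ)/def2-SVP in the gas phase stands at 58.0 kcal/mol above the minimum at the reactant end of the path; C1-C4 is 1.45 Å long (bond order 0.93), C6-O8 is 1.61 Å long (0.79).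

As to the form of the profile between these two ends, the blind forecast that the path would run in two stages does not hold: the path has a single stage.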